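The chloro member: `O=c1o[cH:7][cH:2][cH:3][c:5]1Cl.CS[C:9]#[CH:4]>>CS[C:9]1=[CH:4][C@:5]2(Cl)C(=O)O[C@H:7]1[CH:2]=[CH:3]2`

The fluoro member: `O=c1o[cH:7][cH:2][cH:3][c:5]1F.CS[C:9]#[CH:4]>>CS[C:9]1=[CH:4][C@:5]2(F)C(=O)O[C@H:7]1[CH:2]=[CH:3]2`

One class holds both reactions shown: taken from left to right as drawn, either one is a Diels-Alder reaction of a 2-pyrone with an alkyne.

The chloro member and the fluoro member have the same alkyne on the left-hand side, with a methylthio group on C9 and a hydrogen on C4. Beside it stands a six-membered pyrone ring, in which C7, C2, C3 and C5 run in a row from the ring oxygen round to the carbonyl carbon. On the right-hand side of each reaction stands one bicyclic molecule with C5 and C7 as its bridgeheads. Three bridges join them: C4 and C9, C3 and C2, and the carbonyl carbon with the ring oxygen. Two bonds are new: C5-C4 and C7-C9 form. No bond breaks as drawn. The C4-C9 triple bond becomes a double bond, C5-C3 and C2-C7 each drop to a single bond, and C3-C2 rises to a double bond. The one group that differs is the halogen: chlorine in the chloro member, fluorine in the fluoro member. On the left-hand side it sits on C5, a ring carbon next to the carbonyl carbon. On the right-hand side it sits on C5 as well, now a bridgehead, and so stands directly on an atom whose bonds change.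

Reactants and products keep their gas-phase structures, and the solvent model is applied to these in a single-point calculation; a reaction energy is, for both members, the difference between the separate, relaxed molecules of the two sides, left-hand side subtracted from right-hand side; lower means further towards the negative; at 1.0 kcal/mol or less apart, two reaction energies are too close to call; only the medium changes; the reaction energies stay electronic and at B3LYP-D3(BJ)/def2-SVP.

In the gas phase the reaction energy of the chloro member is -38.7 kcal/mol and that of the fluoro member -40.6 kcal/mol; the difference comes to 1.9 kcal/mol, and the lower value belongs to the fluoro member.

In a conductor-like polarizable continuum model of acetonitrile the chloro member shows a reaction energy of -37.0 kcal/mol, the fluoro member one of -39.1 kcal/mol; the two differ by 2.1 kcal/mol, with the fluoro member the lower.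

Run the fluoro member's reaction forwards and the chloro member's backwards, on paper: the energy of that exchange is the fluoro member's reaction energy less the chloro member's.

As the medium changes, the chloro member's reaction energy shifts by +1.7 kcal/mol, the fluoro member's by +1.5 kcal/mol; the difference was -1.9 kcal/mol and becomes -2.1 kcal/mol: a change of 0.2 kcal/mol.

Within the class (533 counted pairs from 315 reactions), a reaction energy shifts by 2.0 kcal/mol in the median, a difference by 0.5 kcal/mol (sizes only); eight in ten differences change by 0.9 kcal/mol at most; for the 414 pairs that can be ranked in the gas phase, the ranking in the conductor-like model of acetonitrile is the same in 383, reversed in none and too close to call in 31; that count includes this pair.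

For one more pair from the class, take the difference as it stands in the gas phase and use that value in the conductor-like model of acetonitrile: eight pairs out of ten stay within 0.9 kcal/mol; the lower member stays the lower in 383 of 414 pairs that can be ranked; one reaction energy alone shifts by 2.0 kcal/mol in the median, at least double the 0.5 kcal/mol of a difference; the accuracy of the continuum model is not what these counts test.

Carried over unchanged, this pair's difference would be off by 0.2 kcal/mol, within the 0.9 kcal/mol allowed; the fluoro member stays the lower member, in the gas phase and in the conductor-like model of acetonitrile.

How often such an estimate holds was counted on some computed cases of the class; for further cases it may hold less often.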